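The ring of reacting atoms at the saddle point of `CO[C:5]([C:6](C)=[CH2:3])=[CH2:9].FC(F)C[CH:2]=[O:1]>>CO[C:5]1=[C:6](C)[CH2:3][O:1][C@H:2](CC(F)F)[CH2:9]1` has six members, C3, C6, C5, C9, C2 and O1, and the transition state is endo. As drawn, from left to right, this step is a hetero-Diels-Alder reaction of a diene with a heterodienophile. Read the structures with care. C5 carries the methoxy group, C6 carries the methyl group, and C9 and C3 are methylene ends; C2 is the aldehyde carbon, double-bonded to O1, with the difluoroethyl chain on it. Two bonds form, C9-C2 and C3-O1. C5-C6 rises to a double bond, and C9-C5, C6-C3 and C2-O1 each drop to a single bond.

The saddle point and the minima on both sides were optimised at B3LYP-D3(BJ)/def2-SVP in the gas phase; every other level here is a single point on those structures. Three things have to be known. How high is the barrier at the geometry's own level? What does the dispersion term do to it? And how far does the number differ at the other levels?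

One convention comes before any number: unless the sentence names something else, read every energy as electronic energy at B3LYP-D3(BJ)/def2-SVP in the gas phase and every barrier as measured from the separated molecules. The geometry's own level brings a 14.9 kcal/mol barrier in electronic energy above the separated molecules at B3LYP-D3(BJ)/def2-SVP in the gas phase. For the whole step, the same calculation reports a reaction energy that comes to -27.9 kcal/mol in electronic energy between the separate, relaxed molecules of the two sides at B3LYP-D3(BJ)/def2-SVP in the gas phase.

Now the level that carries no dispersion term. Next stands a 22.4 kcal/mol barrier in electronic energy above the separated molecules at B3LYP/def2-SVP//B3LYP-D3(BJ)/def2-SVP in the gas phase. Beside that barrier stands a reaction energy that comes to -22.2 kcal/mol in electronic energy between the separate, relaxed molecules of the two sides at B3LYP/def2-SVP//B3LYP-D3(BJ)/def2-SVP in the gas phase. What does the dispersion term do? At B3LYP-D3(BJ)/def2-SVP, in electronic energy, the D3(BJ) dispersion term lowers the barrier, counted from the separated molecules, by 7.5 kcal/mol.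

Two levels remain, and each has to be asked for the same two numbers and for its shift against the geometry's own level. The first of them yields an 18.8 kcal/mol barrier in electronic energy above the separated molecules at ωB97X-D/6-311+G(d,p)//B3LYP-D3(BJ)/def2-SVP in the gas phase. For the whole step it yields a reaction energy that comes to -27.9 kcal/mol in electronic energy between the separate, relaxed molecules of the two sides at ωB97X-D/6-311+G(d,p)//B3LYP-D3(BJ)/def2-SVP in the gas phase. What is the shift? Going from B3LYP-D3(BJ)/def2-SVP to ωB97X-D/6-311+G(d,p)//B3LYP-D3(BJ)/def2-SVP, in electronic energy in the gas phase, raises the barrier, counted from the separated molecules, by 3.9 kcal/mol.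

The remaining level shows a 20.6 kcal/mol barrier in electronic energy above the separated molecules at ωB97M-V/def2-TZVP//B3LYP-D3(BJ)/def2-SVP in the gas phase. Across the step it shows a reaction energy that comes to -27.6 kcal/mol in electronic energy between the separate, relaxed molecules of the two sides at ωB97M-V/def2-TZVP//B3LYP-D3(BJ)/def2-SVP in the gas phase. And its shift? Going from B3LYP-D3(BJ)/def2-SVP to ωB97M-V/def2-TZVP//B3LYP-D3(BJ)/def2-SVP, in electronic energy in the gas phase, raises the barrier, counted from the separated molecules, by 5.7 kcal/mol.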